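Which bonds change in `O=C1/C(=C(/O)CCCCCCCCC)C(=O)O[C:9]1=[CH2:1].C[CH:3]C>>O=C1/C(=C(\CCCCCCCCC)O)C(O[C:9]1[CH2:1][CH:3](C)C)=O`? C1-C3 forms, and it is the one new bond. No bond breaks, and C1-C9 falls to a single bond. What happens here is an attack of a carbon radical on the methylene carbon of an alkene that bears a carbonyl group.

What sits on these atoms? C1 is a methylene carbon with two hydrogens. The substrate holds a five-membered ring of four carbons and one oxygen. C9 is a ring atom, bonded to the ring oxygen and to a ketone carbon. Elsewhere the ring carries an ester carbonyl and a carbon double-bonded outside the ring to a carbon that bears a hydroxyl group and a nonyl chain. C3 carries one hydrogen and two methyl groups, and it holds the unpaired electron of the isopropyl radical. In the product, the unpaired electron is drawn on C9.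

What does the double bond look like in the reactant? The computation yields C1-C9 of length 1.32 Å at the reactant end of the path. How close are the two carbons of the new bond at the saddle point, and what has happened to the double bond there? The optimised structure shows a C1-C3 length of 2.45 Å at the saddle and a C1-C9 distance of 1.33 Å at the saddle. And what do the same two bonds look like in the product? That structure has C1-C3 measuring 1.55 Å at the product end of the path and a C1-C9 distance of 1.47 Å at the product end.

Lengths say nothing about height, and for that an energy has to be known. Now the energies: counting starts at the partners' complex, in gas-phase electronic energy. The neural network potential OrbMol v2 yielded geometries and energies. How high does the barrier lie? This step has a barrier of 2.1 kcal/mol. And where does the step finish? Computed for the whole step, there is a -34.8 kcal/mol reaction energy, from start to end of the path. The barrier starts from one arrangement and conformer of the partners, and a lower one may exist. The potential imitates ωB97M-V with def2-TZVPD.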